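Start with the bonds, everyone: in `CO[C:5]1=[C:1](OC)[C@H:7](C(F)F)[C:8]1=O>>CO[C:5](/[C:1](OC)=[CH:7]/C(F)F)=[C:8]=O` the one bond that has to break is C8-C7, and no bond forms between atoms that were apart. You can read three more changes off the drawing. C8-C5 rises to a double bond, C1-C7 rises to a double bond, and C5-C1 drops to a single bond. The step drawn here, read from left to right, is an electrocyclic ring opening of a cyclobutenone to a vinylketene.

What sits on the reacting atoms? C5 and C1 each carry a methoxy group, C7 carries one hydrogen and the difluoromethyl group, and C8 is the carbonyl carbon. These four carbons make up the four-membered ring of the reactant. So what is open? How long is C8-C7 at the saddle point, what do the other three bonds look like there, and what happens to the charge on the two carbons that part? And what does the step cost?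

Take the breaking bond. The calculation has C8-C7 at 1.57 Å at the reactant end of the path, and then C8-C7 at 2.24 Å at the transition state. Now a word on terms: by bond order is meant the Wiberg bond order in the IAO basis, by charge the IAO charge, at B3LYP-D3(BJ)/def2-SVP. The saddle point shows a bond order of 0.34 for C8-C7 at the transition state, and C8-C7 has covered 66% of the way to its product bond order. And the other three bonds? The same structure has a bond order of 1.34 for C8-C5, a bond order of 1.30 for C1-C7 and a bond order of 1.24 for C5-C1.

Where does that place the saddle point between reactant and product? This is a late transition state, and along the path the bonds change in one stage.

What about the two carbons that part? You find C7 with a charge of -0.19 e at the reactant end of the path, then C7 with a charge of -0.28 e at the transition state. On the other side of the bond you find C8 with a charge of 0.33 e at the reactant end of the path, then C8 with a charge of 0.36 e at the transition state.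

Now the energy. To begin with, what follows is electronic energy at M06-2X/def2-TZVP on geometries from B3LYP-D3(BJ)/def2-SVP in the gas phase, with each barrier counted from the reactant at its lowest located minimum, wherever nothing else is named. How high is the climb to the saddle point? The computed path carries a barrier that comes to 30.3 kcal/mol above the reactant at its lowest located minimum, in electronic energy at M06-2X/def2-TZVP//B3LYP-D3(BJ)/def2-SVP in the gas phase. And where does the step end? The calculation closes it with a 14.4 kcal/mol reaction energy between the reactant and the product, each at its lowest located minimum, in electronic energy at M06-2X/def2-TZVP//B3LYP-D3(BJ)/def2-SVP in the gas phase.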